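`N#Cc1cccc(-c2cc[n:7][c:9]([N:4]=[N+:3]=[N-:2])c2)c1`

One bond has to be made in this step, N7-N2, and none has to be broken: nothing leaves the molecule. The new bond forms between the pyridine ring nitrogen N7 and the terminal azide nitrogen N2, two atoms of one molecule, so the step is a ring closure. The reactant is `N#Cc1cccc(-c2ccnc(N=[N+]=[N-])c2)c1`, labelled `N#Cc1cccc(-c2cc[n:7][c:9]([N:4]=[N+:3]=[N-:2])c2)c1`. Its azide group is a chain of three nitrogens: N4 is bonded to the ring carbon C9, N3 stands in the middle with a formal positive charge, and N2 stands at the end with a formal negative charge. C9 is the direct ring neighbour of N7, and its other ring neighbour is a carbon that bears hydrogen. C9-N4, a single bond in the reactant, gains double-bond character. The one other substituent on the pyridine ring is a phenyl ring, attached at the carbon para to N7 and meta to C9. That phenyl ring carries a cyano group meta to the link between the two rings. The product is `N#Cc1cccc(-c2ccn3nnnc3c2)c1`, labelled `N#Cc1cccc(-c2cc[n:7]3[c:9](c2)[n:4][n:3][n:2]3)c1`. It is neutral as drawn, with no formal charges. Its bicyclic core has a five-membered ring of four nitrogens and one carbon, fused to a six-membered ring of five carbons and one nitrogen. N7 and C9 are the two atoms that the rings share, and N7 is now bonded to C9, N2 and a ring carbon. The chain N4, N3, N2 lies entirely in the new ring. The phenyl ring stays on the same carbon of the former pyridine ring, and the cyano group stays on the phenyl ring, both unchanged as drawn. This reaction's class has a card, which rests on 57 reactions of our own computing; each is, as drawn, an azide-tetrazole ring closure, and has a path that joins its two ends; all of them start from a 2-azidopyridine with a group at position 4. Energies are electronic energies at ωB97M-V/def2-TZVP//B3LYP-D3(BJ)/def2-SVP in the gas phase; a barrier counts from the minimum at the reactant end of the path. The card's barriers have a median of 20.1 kcal/mol; eight of ten lie between 19.7 kcal/mol and 20.4 kcal/mol. With each member left out in turn, the median of the others misses its barrier by 0.2 kcal/mol on the mean and comes within two kcal/mol for 100% of them. Left out in its turn, this reaction is given 20.1 kcal/mol. Calculated, the barrier is 20.3 kcal/mol. Against the card's middle eight tenths this barrier lies at the span's upper edge. At 0.2 kcal/mol too low, the estimate's miss is about as large as the card's mean error of 0.2 kcal/mol. At the saddle point, for N7-N2 eight of ten of the card's reactions have 1.97 Å to 1.99 Å, the card estimates 1.98 Å, and the calculation gives 1.97 Å. As judged by how far its bonds have changed, the saddle point is early.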